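Notes on this step, for later. The forecaster could see the structures, the bonds that change, the level, the medium and what was asked. It could see no number of the calculation, so everything in its forecast had to come from the drawing.

The reaction as drawn is `[CH:5]#[N+:1][CH2-:7].CC[C:2]1=[CH:9]CCCC1>>CC[C@@:2]12CCCC[C@@H:9]1[CH2:7][N:1]=[CH:5]2`. As drawn, from left to right, this step is a 1,3-dipolar cycloaddition of a nitrile ylide to an alkene. Partner A is `[CH:5]#[N+:1][CH2-:7]`, which bears N1, C5 and C7, and partner B is `CC[C:2]1=[CH:9]CCCC1`, which bears C2 and C9.

Reading the drawing: in partner A, C5 is joined to N1 by a triple bond, N1 carries the positive formal charge and C7 carries the negative one. Partner B is a ring of six carbons with one double bond in it. That double bond joins C2 and C9. C2 carries the ethyl group and C9 carries one hydrogen. The new bonds are C5-C2 and C7-C9, and they close a second ring onto the first. C2-C9 drops to a single bond. In the product N1 is doubly bonded to C5, and C7 sits between N1 and C9.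

The forecaster reasoned that this dipole has a high-lying occupied orbital and reacts best with electron-poor alkenes. It reasoned that an alkyl-substituted alkene would give a less favorable orbital gap. The forecaster expected the ethyl-bearing C2 to add a further cost as C5 approaches. Both effects should push the barrier above those of easy additions to activated alkenes. From those two costs the forecaster inferred a number for the barrier above the weakly bound complex.

The forecaster pictured C5 as the more electrophilic end of the dipole, probably mistakenly, since that carbon is usually the nucleophilic end of a simple nitrile ylide. It expected C5-C2 to be the more advanced bond at the transition state despite the cost at C2. C7 should lag because the ylide would have to bend and rehybridize, and C7-C9 should stay the longer of the two. The forecaster reasoned that two strong new bonds and a stable cyclic imine would make the step highly exothermic. The transition state should therefore come early, with both forming bonds still long.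

Now the calculation, and the path as a whole: the path runs in one stage. Start with the bond to the ethyl-bearing carbon. The optimised saddle point has C5-C2 measuring 2.43 Å at the transition state. The forecast of 2.30 Å for C5-C2 proved 0.13 Å too short, which counts as a hit. Then the bond at the methylene end, where the structure shows C7-C9 measuring 2.45 Å. The forecast of 2.60 Å for C7-C9 proved 0.15 Å too long, which counts as a hit. The finished ring holds C5-C2 measuring 1.52 Å at the product end of the path and C7-C9 measuring 1.55 Å.

How far have the bonds come? By bond order is meant the Wiberg bond order in the IAO basis, by charge the IAO charge, at B3LYP-D3(BJ)/def2-SVP. The saddle point carries a bond order of 0.23 for C5-C2 at the transition state and a bond order of 0.25 for C7-C9. Inside the partners, the same structure has a bond order of 1.60 for C2-C9 and a bond order of 1.45 for N1-C7. Measured as progress, C5-C2 has covered 24% of the way to its product bond order, and C7-C9 has covered 25% of the way to its product bond order. The two forming bonds have made 25% of their change in bond order on average. The blind forecast that the transition state would be early holds: this is an early transition state. Along the path C7-C9 and C5-C2 change together, and at the transition state, C7-C9 and C5-C2 are about equally far along.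

Energies enter here. What follows is electronic energy at ωB97M-V/def2-TZVP on geometries from B3LYP-D3(BJ)/def2-SVP in the gas phase, with each barrier counted from the complex of the two partners, wherever nothing else is named. The frontier orbitals of the two molecules come next. Partner A brings the HOMO of partner A at -5.8 eV at B3LYP-D3(BJ)/def2-SVP and the LUMO of partner A at -0.5 eV at B3LYP-D3(BJ)/def2-SVP. Partner B brings the HOMO of partner B at -6.3 eV at B3LYP-D3(BJ)/def2-SVP and the LUMO of partner B at 0.6 eV at B3LYP-D3(BJ)/def2-SVP. Across the pair, the gap from the HOMO of partner B to the LUMO of partner A at B3LYP-D3(BJ)/def2-SVP, 5.8 eV, is smaller than the gap from the HOMO of partner A to the LUMO of partner B at B3LYP-D3(BJ)/def2-SVP, 6.4 eV.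

What does reaching the saddle point cost each molecule? Partner A needs 12.3 kcal/mol of electronic energy to distort partner A into its transition-state shape at B3LYP-D3(BJ)/def2-SVP in the gas phase. Partner B needs 11.1 kcal/mol of electronic energy to distort partner B into its transition-state shape at B3LYP-D3(BJ)/def2-SVP in the gas phase. Against that cost stands an electronic interaction energy of -12.5 kcal/mol between the two distorted partners at the transition state at B3LYP-D3(BJ)/def2-SVP in the gas phase.

End to end, the step comes out at a -67.3 kcal/mol reaction energy between the minima at the two ends of the path, in electronic energy at ωB97M-V/def2-TZVP//B3LYP-D3(BJ)/def2-SVP in the gas phase. Last comes the climb itself. One figure for it is an 11.0 kcal/mol barrier above the separated molecules, in electronic energy at B3LYP-D3(BJ)/def2-SVP in the gas phase. The next figure to note is a 17.6 kcal/mol barrier above the complex of the two partners, in electronic energy at ωB97M-V/def2-TZVP//B3LYP-D3(BJ)/def2-SVP in the gas phase. The blind forecast of 13.0 kcal/mol for the barrier in electronic energy above the complex of the two partners at ωB97M-V/def2-TZVP//B3LYP-D3(BJ)/def2-SVP in the gas phase proved 4.6 kcal/mol too low.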